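`Clc1ccccc1[C@@H:5]([CH:3]=[CH2:7])[O:4][C:8](C(Cl)(Cl)Cl)=[NH:1]`

Two carbons of this imidate carry the groups that catch the eye. C5 bears an ortho-chlorophenyl ring, one hydrogen and O4, and it is bonded to the vinyl group made up of C3 and C7. C8 bears a trichloromethyl group and O4, and it is doubly bonded to N1, which carries one hydrogen. The labelled reaction is `Clc1ccccc1[C@@H:5]([CH:3]=[CH2:7])[O:4][C:8](C(Cl)(Cl)Cl)=[NH:1]>>Clc1ccccc1/[CH:5]=[CH:3]\[CH2:7][NH:1][C:8](C(Cl)(Cl)Cl)=[O:4]`.

The step drawn here, read from left to right, is a [3,3]-sigmatropic rearrangement of an allylic imidate to an amide (the Overman type).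

On the left stands the allylic imidate, with a stereocentre at C5 and an open chain of six atoms that runs from N1 through C8, O4, C5 and C3 to C7. On the right stands the amide, in which C8 is a carbonyl carbon bonded to O4, N1 and the trichloromethyl group. N1-C7 is the new bond, and it joins the nitrogen to the terminal carbon of the vinyl group. O4-C5 breaks, which parts the oxygen from the carbon that bears the chlorophenyl ring. C8-O4 rises to a double bond, and N1-C8 drops to a single bond. C5-C3 rises to a double bond, and C3-C7 drops to a single bond. In the amide, N1 is bonded to C8, C7 and one hydrogen, and C7 is a methylene carbon between N1 and C3. C5 is an alkene carbon in the product, with one hydrogen and the chlorophenyl ring, and that ring stands cis to C7 across C5-C3 as drawn.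

By reaction energy is meant the difference between the reactant and the product, each at its lowest located minimum; the geometries come from B3LYP-D3(BJ)/def2-SVP and stay the same at both levels; all energies are electronic energies in the gas phase. For this step the calculation gives a reaction energy of -23.5 kcal/mol at B3LYP-D3(BJ)/def2-SVP and of -21.9 kcal/mol at B3LYP-D3(BJ)/def2-TZVP, a shift of +1.6 kcal/mol. Over 279 counted steps of this class, the shift has a median of +1.6 kcal/mol, eight of ten from +0.6 kcal/mol to +2.5 kcal/mol; this step, one of those counted, lies inside that span. Given a further step of the class, the estimate of the reaction energy at B3LYP-D3(BJ)/def2-TZVP is the value at B3LYP-D3(BJ)/def2-SVP plus 1.6 kcal/mol; 1.0 kcal/mol is the margin, that span's farthest reach from its median; what the margin covers is the shift's spread among the counted steps, not the error of either level. On this step -23.5 kcal/mol plus 1.6 kcal/mol gives -21.9 kcal/mol, which is the value computed at B3LYP-D3(BJ)/def2-TZVP to the tenth.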